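`C#[C:4][CH:1](N)[C-:9]=[NH2+:6]`

A: Two bonds carry this step. C9-C4 forms and C1-C4 breaks. The reactant is `C#[C:4][CH:1](N)[C-:9]=[NH2+:6]` and the product is `C#[C:4]/[C:9]([NH2:6])=[CH:1]/N`.

B: Read the connectivity out for me.

A: In the reactant C1 holds a hydrogen, an amino group, the alkynyl carbon C4 and C9. C9 is drawn with a negative formal charge and a double bond to N6, which is drawn with a positive one. In the product the alkynyl group stands on C9, and both formal charges are gone.

B: So the alkynyl group moves from one carbon to its neighbour. What happens to the two bonds next to it?

A: C1-C9 rises to a double bond. N6-C9 drops to a single bond, and N6 ends as a plain amino nitrogen.

B: And the atoms that take part?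

A: C1, C4 and C9. They form a ring of three atoms at the transition state, with C4 bridging the other two.

B: Then I have three questions. Where along the path does the transition state lie? Does C4 take hold of C9 while it is still held by C1, or does it let go of C1 beforehand? And how high is the climb?

A: We need conventions for that. In this account bond orders are Wiberg bond orders in the IAO basis and charges are IAO charges. As for energies, what follows is electronic energy at B3LYP-D3(BJ)/def2-SVP in the gas phase wherever nothing else is named, with each barrier counted from the minimum at the reactant end of the path.

B: Go straight to the top of the path. Look at C4 and its two partners there.

A: The calculation places the bridging carbon as follows: 43% into the stretch of the path in which the bonds change, the electronic energy at B3LYP-D3(BJ)/def2-SVP in the gas phase stands at 24.9 kcal/mol above the minimum at the reactant end of the path; C9-C4 is 1.66 Å long (bond order 0.65), C1-C4 is 1.61 Å long (0.69).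

B: Is that point the saddle point itself?

A: By the calculation, the transition state comes at 43% of the stretch of the path in which the bonds change.

B: That settles my question of place. Now the sequence of the two bonds.

A: On that the calculation finds that along the path C1-C4 lags behind C9-C4.

B: Can you pin each bond to a place on the path?

A: Yes. For the new bond, C9-C4 reaches half of its change at 39% of the stretch of the path in which the bonds change. For the old one, C1-C4 reaches half of its change at 55% of that stretch.

B: Does the path pause anywhere between these two places?

A: According to the calculation, the path runs in one stage.

B: Now the far end. What I want to see there is how C4 stands to C1 once it belongs to C9.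

A: Near the product end of the bond changes the calculation has this: 99% into the stretch of the path in which the bonds change, the electronic energy at B3LYP-D3(BJ)/def2-SVP in the gas phase stands at -1.1 kcal/mol above the minimum at the reactant end of the path; C9-C4 is 1.43 Å long (bond order 1.12), C1-C4 is 2.09 Å long (0.10).

B: The height remains. State it as a barrier.

A: The calculation gives a barrier of 24.9 kcal/mol in electronic energy above the minimum at the reactant end of the path at B3LYP-D3(BJ)/def2-SVP in the gas phase.

B: And with the second method on the same geometries?

A: There the calculation gives a barrier of 30.2 kcal/mol in electronic energy above the minimum at the reactant end of the path at ωB97M-V/def2-TZVP//B3LYP-D3(BJ)/def2-SVP in the gas phase.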